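The exam question is to trace the step `C[N+:5](=[CH2:8])[CH2-:2].CC/[CH:6]=[CH:1]/C>>CC[C@H:6]1[CH2:2][N:5](C)[CH2:8][C@@H:1]1C` along its path from the reactant end to the product end, and to state where its transition state lies, how high its barrier is and how far its forming bonds have come there.

Two bonds have to be made, C8-C1 and C2-C6. Nothing is drawn as breaking outright: C8-N5 drops to a single bond, and C1-C6 drops to a single bond. The partners as drawn are `C[N+:5](=[CH2:8])[CH2-:2]` and `CC/[CH:6]=[CH:1]/C`. In the nitrogen partner, N5 carries a methyl group and a formal positive charge, C8 is a methylene end joined to N5 by a double bond, and C2 is a methylene end with a formal negative charge, joined to N5 by a single bond. In the alkene, C6 and C1 are joined by a double bond; C6 carries an ethyl group and C1 a methyl group. The product `CC[C@H:6]1[CH2:2][N:5](C)[CH2:8][C@@H:1]1C` has a ring of five atoms, running N5, C2, C6, C1, C8 and back to N5. It keeps the methyl group on N5, the ethyl group on C6 and the methyl group on C1.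

The step drawn here, read from left to right, is a 1,3-dipolar cycloaddition of an azomethine ylide to an alkene.

The reacting atoms form a ring of five atoms at the transition state, which is endo, with the methyl group on the alkene as the reference group.

Now the path. Unless something else is named, an energy here is an electronic energy at B3LYP-D3(BJ)/def2-SVP in the gas phase and a barrier is counted from the complex of the two partners. Bond orders are Wiberg bond orders in the IAO basis. The path has a single stage.

The two pairs of atoms to watch are C8 with C1 and C2 with C6: 1% into the stretch of the path in which the bonds change, the electronic energy at B3LYP-D3(BJ)/def2-SVP in the gas phase stands at 1.4 kcal/mol above the complex of the two partners; C8-C1 is 2.83 Å long (bond order 0.08), C2-C6 is 2.85 Å long (0.08).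

Where does the transition state lie? 34% of the stretch of the path in which the bonds change lies before the transition state.

How high is it? The climb comes out as a barrier of 3.8 kcal/mol above the complex of the two partners, in electronic energy at B3LYP-D3(BJ)/def2-SVP in the gas phase. Beside it stands a barrier of 5.8 kcal/mol above the complex of the two partners, in electronic energy at ωB97M-V/def2-TZVP//B3LYP-D3(BJ)/def2-SVP in the gas phase.

How far have the two forming bonds come at that transition state? Early or late is judged here by the bond orders: on average the two forming bonds have come 24% of their way at the transition state (early under 40%, late over 60%), which makes it early; the place on the way, in per cent of the stretch, is a second measure.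

Look again at C8-C1 and C2-C6: 34% into the stretch of the path in which the bonds change, the electronic energy at B3LYP-D3(BJ)/def2-SVP in the gas phase stands at 3.8 kcal/mol above the complex of the two partners; C8-C1 is 2.46 Å long (bond order 0.25), C2-C6 is 2.51 Å long (0.24).

The path goes on beyond the point at 34% of that stretch: the energy there is still 63.1 kcal/mol above the minimum at the product end of the path. The calculation gives a -59.3 kcal/mol reaction energy between the minima at the two ends of the path, in electronic energy at B3LYP-D3(BJ)/def2-SVP in the gas phase.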